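`OC[C:1](/[CH:6]=[CH:7]\[CH:2]=[CH2:9])=[CH2:3]>>OC[C:1]1=[CH:6][CH:7]=[CH:2][CH2:9][CH2:3]1`

`c1cncc([C:1](/[CH:6]=[CH:7]\[CH:2]=[CH2:9])=[CH2:3])c1>>c1cncc([C:1]2=[CH:6][CH:7]=[CH:2][CH2:9][CH2:3]2)c1`

The two reactions drawn here belong to one class: read from left to right, each is a 6 pi electrocyclic ring closure.

One change only: C1 carries a hydroxymethyl group in the hydroxymethyl member and a 3-pyridyl group in the 3-pyridyl member. The rest of the two drawings is identical, so what comes next goes for both. Each reactant is an open chain of six carbons, in the sequence C3, C1, C6, C7, C2, C9, with double bonds at C1-C3, C7-C6 and C9-C2. C3 and C9 are the chain ends. One bond forms, C9-C3, and it closes the chain into a six-membered ring. No bond breaks. C1-C3 drops to a single bond, C7-C6 drops to a single bond, and C9-C2 drops to a single bond. C6-C1 rises to a double bond, and C2-C7 rises to a double bond. The hydroxymethyl group is a methylene bearing a hydroxyl, bonded to C1 through its carbon. The 3-pyridyl group is a six-membered ring of five carbons and one nitrogen, bonded to C1 through a ring carbon that has one further ring carbon between it and the nitrogen. Either way the group sits on C1, right next to C3, one end of the new bond. The products are cyclohexadienes, with the changed group on C1 and with C3 and C9 as the two ring methylenes.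

The zero of both barriers is the reactant at its lowest located minimum; a gap is called only where it is larger than 1.0 kcal/mol; both levels are asked on one set of geometries, optimised at B3LYP-D3(BJ)/def2-SVP; electronic energy and the gas phase hold for every barrier here.

At B3LYP-D3(BJ)/def2-SVP, the hydroxymethyl member has a barrier of 26.0 kcal/mol and the 3-pyridyl member one of 23.9 kcal/mol: the 3-pyridyl member has the lower one, by 2.1 kcal/mol.

The hydroxymethyl member comes to a barrier of 27.8 kcal/mol at ωB97M-V/def2-TZVP, the 3-pyridyl member to one of 26.9 kcal/mol: 0.9 kcal/mol apart, and so too close to call.

The change from B3LYP-D3(BJ)/def2-SVP to ωB97M-V/def2-TZVP moves the hydroxymethyl member's barrier by +1.8 kcal/mol and the 3-pyridyl member's by +3.0 kcal/mol; the gap, the 3-pyridyl member's barrier less the hydroxymethyl member's, goes from -2.1 kcal/mol to -0.9 kcal/mol: a move of 1.2 kcal/mol.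

Over 108 counted pairs, made of 88 reactions of this class, a gap moves by 0.7 kcal/mol in the median where a barrier moves by 2.4 kcal/mol (sizes alone), and by 1.4 kcal/mol or less in eight pairs of ten; 74 of the pairs have a gap that is called at B3LYP-D3(BJ)/def2-SVP: at ωB97M-V/def2-TZVP the order is kept in 47 of these, turned round in none and too close to call in 27; this pair is among those counted.

With a further pair of the class in view, the gap at ωB97M-V/def2-TZVP is estimated as the gap at B3LYP-D3(BJ)/def2-SVP, plus or minus 1.4 kcal/mol in eight cases of ten; the barriers themselves move at least twice as far: 2.4 kcal/mol in the median against 0.7 kcal/mol; these numbers are on the change of level alone, not on how true either level is.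

Here the gap moves by 1.2 kcal/mol and so lies within the 1.4 kcal/mol that eight of ten keep; the order of the two is called at B3LYP-D3(BJ)/def2-SVP and too close to call at ωB97M-V/def2-TZVP.

How often such an estimate holds was counted on some computed cases of the class; for further cases it may hold less often.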